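`Fc1ccccc1[C:2]#[N+:6][S-:3].C[C:9]#[C:8]C(F)(F)F`

I start with the groups. On the nitrile sulfide carbon C2 sits a benzene ring with a fluorine next to the point of attachment. N6 carries the positive formal charge, and the terminal S3 carries the negative one. On the alkyne, C9 bears a methyl group and C8 bears a trifluoromethyl group. Here is the whole step as drawn: `Fc1ccccc1[C:2]#[N+:6][S-:3].C[C:9]#[C:8]C(F)(F)F>>C[c:9]1[c:2](-c2ccccc2F)[n:6][s:3][c:8]1C(F)(F)F`.

The step drawn here, read from left to right, is a 1,3-dipolar cycloaddition of a nitrile sulfide to an alkyne.

I read the changes off the drawing. Two bonds form: C2-C9 and S3-C8. C2-N6 and C9-C8 are triple bonds on the left and ring bonds on the right. The product is a five-membered ring with nitrogen and sulfur side by side.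

Now the calculation. The saddle point and the minima on both sides were optimised at B3LYP-D3(BJ)/def2-SVP. Every other level here is a single point on those geometries. How high is the barrier at the geometry's own level? What do the other levels give for this saddle point? And how far does each stand from the first value?

I fix the convention now: energies are given in electronic energy at B3LYP-D3(BJ)/def2-SVP in the gas phase, unless something else is named, and a barrier is counted from the separated molecules.

I begin at the geometry's own level, which gives a 7.2 kcal/mol barrier in electronic energy above the separated molecules at B3LYP-D3(BJ)/def2-SVP in the gas phase. Then I change the functional and keep the basis set, and I get a 10.9 kcal/mol barrier in electronic energy above the separated molecules at ωB97X-D/def2-SVP//B3LYP-D3(BJ)/def2-SVP in the gas phase. Now I keep that functional and change the basis set. This step comes out with a 14.0 kcal/mol barrier in electronic energy above the separated molecules at ωB97X-D/def2-TZVP//B3LYP-D3(BJ)/def2-SVP in the gas phase.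

What about the two ends of the step? I take the levels in the same order. I start with a reaction energy of -78.9 kcal/mol in electronic energy between the separate, relaxed molecules of the two sides at B3LYP-D3(BJ)/def2-SVP in the gas phase. Next comes a reaction energy of -85.9 kcal/mol in electronic energy between the separate, relaxed molecules of the two sides at ωB97X-D/def2-SVP//B3LYP-D3(BJ)/def2-SVP in the gas phase. The third entry is a reaction energy of -83.3 kcal/mol in electronic energy between the separate, relaxed molecules of the two sides at ωB97X-D/def2-TZVP//B3LYP-D3(BJ)/def2-SVP in the gas phase.

Back to the saddle point, and to the distance between levels. I keep the order once more. Set against B3LYP-D3(BJ)/def2-SVP, ωB97X-D/def2-SVP//B3LYP-D3(BJ)/def2-SVP raises the barrier, counted from the separated molecules, by 3.7 kcal/mol, both in electronic energy in the gas phase. Set against B3LYP-D3(BJ)/def2-SVP, ωB97X-D/def2-TZVP//B3LYP-D3(BJ)/def2-SVP raises the barrier, counted from the separated molecules, by 6.8 kcal/mol, both in electronic energy in the gas phase.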